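The bond that forms and the bond that breaks come first, and we put them on the board as one step: `[Pd+:6](<-[OH:2][B-:1]1([c:3]2ccc(cc2)F)OCCO1)([c:4]1c(N(C)c2nc(c(CN(CC3CC3)CCC)s2)C(F)(F)F)c(cc(c1)C)C)<-[P:5](C)(C)C>>[Pd:6]([c:4]1c(c(C)cc(C)c1)N(C)c1sc(CN(CC2CC2)CCC)c(n1)C(F)(F)F)([c:3]1ccc(cc1)F)(<-[OH:2][B:1]1OCCO1)<-[P:5](C)(C)C`. C3 leaves B1 for Pd6. The step is a transmetalation from boron to palladium. On palladium we read the aryl ring through C4, which holds two methyl groups and a nitrogen bearing a methyl group and a thiazole ring, and we also read the hydroxy oxygen O2. The phosphine is trimethylphosphine, bound through P5. On boron we read the para-fluorophenyl ring through C3, the same O2, and the two oxygens of a five-membered glycol ring. The drawing leaves it out, but C3 bridges B1 and Pd6 from the start. The geometries and energies were computed with the neural network potential OrbMol v2.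

The forecaster read the start as a cationic square-planar palladium with the bulky aryl C4 opposite O2 and the small phosphine opposite the incoming aryl, already tied into a four-membered ring of Pd6, O2, B1 and C3, so that the aryl only had to slide its ipso carbon from boron onto the metal. The negative charge on boron made C3 a good nucleophile and the cationic metal a good acceptor, while the fluorine was judged to cost little. The glycol oxygens were thought to ease boron's passage towards three-coordinate. Against that, the forecaster weighed the weakening of the entry site by the phosphine opposite it, the strained ring, and a starting zwitterion that held its charges well, even though charge separation fell along the path. All of this pointed to a modest barrier. At the saddle point the forecaster pictured the ipso carbon bridging both centres, with the metal engaging early from its initial contact, the bond from carbon to boron breaking late, and the aryl ring tilted roughly perpendicular to the coordination plane.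

Only this step of the coupling was computed, starting from the bound boronate. We write the geometry first. Pd6-C3 comes to 2.14 Å in the transition state, against 2.40 Å at the start and 2.05 Å at the end. For the forming bond at the transition state the guess came to 2.20 Å, 0.06 Å too long. At the start C3-B1 is 1.64 Å, at the transition state 2.04 Å. On the breaking bond at the transition state the forecaster gave 1.88 Å, which is 0.16 Å too short. Around Pd6, C3 faces P5 and O2 faces C4 in the transition structure. We then follow the other bonds on the board. B1-O2 goes from 1.53 Å through 1.46 Å at the saddle to 1.39 Å. At the start the total of the angles between the oxygens at B1 is 328°, at the transition state 345°, at the end 360°. Pd6-P5 is 2.23 Å at the start, 2.30 Å in the transition structure and 2.36 Å at the end. Pd6-C4 keeps the value 1.98 Å from start to end. The potential aims to copy ωB97M-V in def2-TZVPD. We now leave the geometry and turn to the energy. Barriers start from the starting form, in gas-phase electronic energy. The profile carries a climb of 10.2 kcal/mol to the saddle point. The barrier comes from a single starting conformer. The guess of 12.0 kcal/mol for the barrier came out 1.8 kcal/mol too high. End minus start is -0.1 kcal/mol, too little to call one the lower.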